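Let us put the two nitrones on the board, `C=[N+]([O-])CC(=O)OC` and `C=[N+]([O-])C1CC1`, each paired with the same alkyne, `C#CCC(F)(F)F`. We write the first pair with its labels as `COC(=O)C[N+:2](=[CH2:3])[O-:5].FC(F)(F)C[C:4]#[CH:1]>>COC(=O)C[N:2]1[CH2:3][C:4](CC(F)(F)F)=[CH:1][O:5]1`. N2 carries the varied group: a (methoxycarbonyl)methyl group in one member, a cyclopropyl group in the other. N2 is bonded to C3, the methylene end, and to O5. C4 carries the side chain with the trifluoromethyl group, and C1 is the terminal alkyne carbon. C3-C4 forms, O5-C1 forms, C3-N2 drops to a single bond, C1-C4 drops to a double bond, and a ring of five atoms closes. The varied group stands on an atom that forms neither new bond, next to the two atoms that do.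

What would one expect from these drawings? The forecaster reasoned that the trifluoromethyl group would make the alkyne somewhat electron-poor, and that the filled orbital of the nitrone would donate into the empty orbital of the alkyne. A nitrone richer in electrons should then have the lower barrier. The ester should withdraw electrons inductively and weaken the nitrone as a donor. The cyclopropyl group was thought to be a mild donor. The forecaster concluded that the cyclopropyl member would have the lower barrier. The forecaster expected a small gap on the mistaken premise that the change would be remote from the bond-forming atoms, though the varied group stands on N2, next to both C3 and O5.

What follows is electronic energy at ωB97M-V/def2-TZVP on geometries from B3LYP-D3(BJ)/def2-SVP in the gas phase, with each barrier counted from the separated molecules, wherever nothing else is named. The blind forecast that the cyclopropyl member would have the lower barrier does not hold: the barrier in electronic energy above the separated molecules at ωB97M-V/def2-TZVP//B3LYP-D3(BJ)/def2-SVP in the gas phase for the (methoxycarbonyl)methyl member, 9.4 kcal/mol, is lower than that for the cyclopropyl member, 13.7 kcal/mol. On the size of the difference, the blind forecast of 1.2 kcal/mol for the gap by which the cyclopropyl member would lie below the other, both barriers taken in electronic energy above the separated molecules at ωB97M-V/def2-TZVP//B3LYP-D3(BJ)/def2-SVP in the gas phase, came out 5.5 kcal/mol too large. Written as one difference between the members, the barrier in electronic energy above the separated molecules at ωB97M-V/def2-TZVP//B3LYP-D3(BJ)/def2-SVP in the gas phase of the (methoxycarbonyl)methyl member lies 4.3 kcal/mol below that of the cyclopropyl member.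

Now we turn to the transition states. Bond orders are Wiberg bond orders in the IAO basis, at B3LYP-D3(BJ)/def2-SVP. We begin with the two bonds that form, C3-C4 and O5-C1, in the nitrone with the ester group. C3-C4 and O5-C1 are about equally far along at the transition state of the (methoxycarbonyl)methyl member. Across the pair, the two members are about the same in the mean share of their change in bond order that the two forming bonds have made, the share of its change in bond order that C3-C4 has made, the share of its change in bond order that O5-C1 has made and the synchronicity, all at the transition state. As for the place of each saddle point on the path, the transition state is early in both members. At the end of the step, with the ring closed, the reaction energy in electronic energy between the separate, relaxed molecules of the two sides at ωB97M-V/def2-TZVP//B3LYP-D3(BJ)/def2-SVP in the gas phase for the cyclopropyl member, -51.9 kcal/mol, is higher than that for the (methoxycarbonyl)methyl member, -54.3 kcal/mol. One more look at the barriers: the barrier in electronic energy above the separated molecules at B3LYP-D3(BJ)/def2-SVP in the gas phase for the (methoxycarbonyl)methyl member, 2.8 kcal/mol, is lower than that for the cyclopropyl member, 8.0 kcal/mol.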